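In `O[CH:6]=[O:3]` the carbonyl carbon C6 bears a hydrogen atom and a hydroxyl group and is doubly bonded to O3. In `[H]/[N:4]=[C:1](/C)N` the carbon C1 bears a methyl group and an amino group and is doubly bonded to N4, which carries one hydrogen atom. The product `C[C@@:1]1(N)[O:3][C@@H:6](O)[NH:4]1` is a four-membered ring in which C1, O3, C6 and N4 alternate, and all substituents remain on the atoms that held them at the start. Comparison of the drawings gives the bond changes. N4-C6 forms and C1-O3 forms, so the two molecules are joined at two places. C6-O3 drops to a single bond and C1-N4 drops to a single bond. No hydrogen atom changes its place, and no bond is broken outright. At the saddle point the reacting atoms form a ring of four atoms, made up of the two former double bonds and the two new bonds. The saddle point and the minima on both sides were optimised at B3LYP-D3(BJ)/def2-SVP in the gas phase; each further level is a single point on these geometries. How high does the saddle point lie above the two separated molecules? How far does that value move when the level is changed while the geometries stay as they are? For the convention of the energies, what follows is electronic energy at B3LYP-D3(BJ)/def2-SVP in the gas phase wherever nothing else is named, with each barrier counted from the separated molecules. For the geometry's own level the calculation gives a barrier of 33.6 kcal/mol in electronic energy above the separated molecules at B3LYP-D3(BJ)/def2-SVP in the gas phase. What is the share of the dispersion term in this value? With that term left out, the calculation gives a barrier of 38.2 kcal/mol in electronic energy above the separated molecules at B3LYP/def2-SVP//B3LYP-D3(BJ)/def2-SVP in the gas phase. According to the calculation, at B3LYP-D3(BJ)/def2-SVP, in electronic energy, the D3(BJ) dispersion term lowers the barrier, counted from the separated molecules, by 4.6 kcal/mol. Two levels remain. For one of them the calculation gives a barrier of 35.2 kcal/mol in electronic energy above the separated molecules at M06-2X/def2-TZVP//B3LYP-D3(BJ)/def2-SVP in the gas phase. By the calculation, set against B3LYP-D3(BJ)/def2-SVP, M06-2X/def2-TZVP//B3LYP-D3(BJ)/def2-SVP raises the barrier, counted from the separated molecules, by 1.6 kcal/mol, both in electronic energy in the gas phase. For the remaining one the calculation gives a barrier of 33.9 kcal/mol in electronic energy above the separated molecules at ωB97M-V/def2-TZVP//B3LYP-D3(BJ)/def2-SVP in the gas phase. By the calculation, set against B3LYP-D3(BJ)/def2-SVP, ωB97M-V/def2-TZVP//B3LYP-D3(BJ)/def2-SVP moves the barrier, counted from the separated molecules, by 0.3 kcal/mol, which counts as about the same, both in electronic energy in the gas phase.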